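Which groups sit on the reacting atoms? The step as drawn is `COC[S@@:3](=O)[O:5][C:6](C)(C)[C:2]#[CH:4]>>COC[S@:3](=O)([CH:4]=[C:2]=[C:6](C)C)=[O:5]`.

The step drawn here, read from left to right, is a [2,3] rearrangement of a propargyl sulfinate to an allenyl sulfone.

What does each reacting atom carry in the reactant? The propargyl sulfinate `[CH:4]#[C:2][C:6](C)(C)[O:5][S@:3](=O)COC` has a methoxymethyl group and an oxo oxygen on S3, and the third neighbour of S3 is O5. O5 links S3 to C6. C6 carries two methyl groups and the alkyne carbon C2. C2 is triple-bonded to C4, the alkyne end, which bears one hydrogen.

Which bonds change on the way to the product? The new bond C4-S3 forms, and C6-O5 breaks. O5-S3 rises to a double bond, and C2-C6 rises to a double bond. C4-C2 is a triple bond in the reactant and a double bond in the product.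

What does the product look like at these atoms? The allenyl sulfone `COC[S:3](=O)(=[O:5])[CH:4]=[C:2]=[C:6](C)C` has four neighbours on S3, two of them oxygens, and C4, C2 and C6 form the allene chain.

What shape do the reacting atoms take at the saddle point? S3, O5, C6, C2 and C4 form a ring of five atoms.

All barriers rest on electronic energies from B3LYP-D3(BJ)/def2-SVP; a barrier is counted from the reactant at its lowest located minimum; nothing was optimised in a solvent model: the gas-phase geometries are kept, and the energy in such a model is computed on them as they are.

From the gas phase to a conductor-like polarizable continuum model of acetonitrile this step's barrier goes from 29.3 kcal/mol to 27.5 kcal/mol: the change of medium shifts the barrier by -1.8 kcal/mol.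

Across the 79 steps counted in this class, the shifts centre on a median of -1.9 kcal/mol, with eight of ten inside -3.1 kcal/mol to -1.3 kcal/mol; this step belongs to those counted and lies within that span.

As for a further step of this class, the barrier in the conductor-like model of acetonitrile is estimated as the one in the gas phase less 1.9 kcal/mol, in most cases within 1.2 kcal/mol (so far does the span reach from its median); no error of a continuum model is in that margin, only the spread of the shift; more than half of the median shift is margin here (1.2 kcal/mol of 1.9 kcal/mol): the direction carries to a further step, the size much less so.

Taking this step as the case, 29.3 kcal/mol less 1.9 kcal/mol is 27.4 kcal/mol; in the conductor-like model of acetonitrile the calculation finds 27.5 kcal/mol; the two lie 0.1 kcal/mol apart, inside the margin; with nothing taken off the gap would be 1.8 kcal/mol.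

How often such an estimate holds was counted on some computed cases of the class; for further cases it may hold less often.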